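`C/[N+:7]([CH2-:9])=[CH:8]/[C:3](C)=O.CO[CH:4]=[CH2:1]>>CO[C@H:4]1[CH2:9][N:7](C)[C@H:8]([C:3](C)=O)[CH2:1]1`

`C[N+:7](=[CH2:8])[CH2-:9].CO[CH:4]=[CH2:1]>>CO[C@H:4]1[CH2:9][N:7](C)[CH2:8][CH2:1]1`

The pair shown is made of two reactions of a single class: each time, from left to right as drawn, a 1,3-dipolar cycloaddition of an azomethine ylide to an alkene.

The acetyl member and the hydrogen member have the same alkene and the same set of labelled reacting atoms. Each left-hand side holds two molecules: the alkene, whose C1-C4 double bond carries a methoxy group on C4, and an azomethine ylide, the chain of C8, N7 and C9, with a methyl group and a positive formal charge on N7 and a negative formal charge on C9. Each right-hand side holds one molecule, with a saturated ring of five atoms in the sequence N7, C8, C1, C4, C9. Two bonds form in both members: C8-C1 and C9-C4. C1-C4 drops to a single bond. The double bond that N7 carries on the left-hand side is a single bond on the right-hand side, and the formal charges are gone. No connection between two atoms is lost.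

The one group that is changed sits on C8, an atom that gains a new bond. In the acetyl member, C8 bears an acetyl group, joined through its carbonyl carbon C3, on both sides: on the ylide at the left, and on the ring at the right, where C8 stands between N7 and C1. In the hydrogen member, a hydrogen atom holds that position: C8 is a methylene end of the ylide at the left and a ring methylene at the right.

Right-hand side less left-hand side, taken between the separate, relaxed molecules of the two sides: that is either member's reaction energy; the same structures, those optimised at B3LYP-D3(BJ)/def2-SVP, are used at both levels; reaction energies are ranked with their signs, the more negative being the lower, and not ranked at 1.0 kcal/mol or less apart; the four reaction energies are electronic energies, computed for the gas phase.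

The reaction energies at B3LYP-D3(BJ)/def2-SVP are -45.5 kcal/mol (the acetyl member) and -65.1 kcal/mol (the hydrogen member); the hydrogen member's reaction energy is the lower of the two, by 19.6 kcal/mol.

For the reaction energy at ωB97M-V/def2-TZVP the calculation returns -51.6 kcal/mol for the acetyl member and -70.2 kcal/mol for the hydrogen member; the hydrogen member's reaction energy is the lower of the two, by 18.6 kcal/mol.

Run the hydrogen member's reaction forwards and the acetyl member's backwards, on paper: the energy of that exchange is the hydrogen member's reaction energy less the acetyl member's.

On going from B3LYP-D3(BJ)/def2-SVP to ωB97M-V/def2-TZVP the reaction energy of the acetyl member shifts by -6.1 kcal/mol, the one of the hydrogen member by -5.1 kcal/mol; the difference was -19.6 kcal/mol and becomes -18.6 kcal/mol: a change of 1.0 kcal/mol.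

From 487 reactions of this class 603 pairs were formed and counted: a reaction energy shifts by 6.5 kcal/mol in the median, a difference by 0.8 kcal/mol (sizes only); eight in ten differences change by 1.4 kcal/mol at most; a lower member is named at B3LYP-D3(BJ)/def2-SVP in 488 pairs; at ωB97M-V/def2-TZVP that member stays lower in 442, gives way in 2, and the call is too close in 44; the pairs counted for the class include this pair.

For a pair of the class that was not counted, take the difference at ωB97M-V/def2-TZVP to be its value at B3LYP-D3(BJ)/def2-SVP: within 1.4 kcal/mol of that value eight times out of ten; the lower member stays the lower in 442 of 488 pairs that can be ranked; for a single reaction energy the median shift is 6.5 kcal/mol: at least twice a difference's 0.8 kcal/mol; the accuracy of either level is not what these counts test.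

For this pair the rule is off by 1.0 kcal/mol, a miss within the 1.4 kcal/mol that covers eight pairs in ten; and the hydrogen member keeps the lower reaction energy from B3LYP-D3(BJ)/def2-SVP to ωB97M-V/def2-TZVP.

How often such an estimate holds was counted on some computed cases of the class; for further cases it may hold less often.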